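The bonds that have to be made and broken are read from the labels of `C[C:4]#[N+:8][N-:3]/[C:5](C)=[N:6]/c1cccc(F)c1>>C[c:4]1[n:8][n:3][c:5](C)[n:6]1-c1cccc(F)c1`. The step drawn here, read from left to right, is a ring closure of an N-imidoyl nitrile imine to a 4H-1,2,4-triazole. The reactant is an open chain. C4 carries a methyl group and is triply bonded to N8, which bears the formal positive charge. N8 is joined to N3, which bears the formal negative charge. N3 is bonded to C5, which carries the second methyl group and is double-bonded to N6. N6 bears a phenyl ring with a fluorine meta to the nitrogen. The one new bond is C4-N6, and no bond breaks. C4-N8 drops to a double bond, C5-N6 drops to a single bond, and N3-C5 rises to a double bond. The product is neutral, and its five-membered ring consists of C4, N8, N3, C5 and N6. The barriers told here are electronic energies, all at B3LYP-D3(BJ)/def2-SVP; a solvent model enters by single points alone, on the geometries optimised in the gas phase; the zero of every barrier is the reactant at its lowest located minimum. This step has a barrier of 5.2 kcal/mol in the gas phase and one of 6.1 kcal/mol in a conductor-like polarizable continuum model of acetonitrile, and the shift is +0.9 kcal/mol. Across the 44 steps counted in this class, the same change of medium shifts the barrier by +0.9 kcal/mol in the median, and by +0.3 kcal/mol to +1.4 kcal/mol in eight of ten; this step, itself counted, lies within that span. For a further step that belongs to this class, to get the barrier in the conductor-like model of acetonitrile, add 0.9 kcal/mol to the one in the gas phase; the margin on that is 0.6 kcal/mol, the farthest that the span runs from its median; what the margin covers is the shift's spread among the counted steps, not a model's error; more than half of the median shift is margin here (0.6 kcal/mol of 0.9 kcal/mol): the direction carries to a further step, the size much less so. Put to this step, the rule gives 5.2 kcal/mol plus 0.9 kcal/mol, or 6.1 kcal/mol: to the tenth the barrier computed in the conductor-like model of acetonitrile; the barrier in the gas phase, left as it is, lies 0.9 kcal/mol from the value computed in the conductor-like model of acetonitrile.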